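Look at what sits on the reacting atoms in `c1ccc([C:10]([CH:4]=[C:7]=[O:2])=[O:8])cc1.FC[CH:6]=[O:1]>>FC[C@@H:6]1[O:8][C:10](c2ccccc2)=[CH:4][C:7](=[O:2])[O:1]1`. On the left, C10 carries a phenyl ring and the carbonyl oxygen O8, and it is joined to C4, which carries one hydrogen and is joined in turn to C7, the central ketene carbon with O2 on it. On the right, C6 is the aldehyde carbon, with O1 double-bonded to it and a fluoromethyl group beside it. Two bonds form: O8-C6 and C7-O1. In the drawing, C10-C4 rises to a double bond, while O8-C10, C4-C7 and C6-O1 each drop to a single bond. The drawn product carries a six-membered ring with two ring oxygens.

The step drawn here, read from left to right, is a [4+2] cycloaddition of an alpha-oxoketene with a carbonyl compound to a 1,3-dioxin-4-one.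

The forecaster reasoned that C7 would be strongly electrophilic, with a cumulated oxygen on one side and a carbon conjugated to the benzoyl carbonyl on the other. It reasoned that O1 would be the best nucleophile available, even with the fluoromethyl group damping it. It judged that O8 would be a much weaker nucleophile and that the fluorine would do only a modest amount for C6. C7-O1 should then form first, with O8-C6 still long at the transition state and closing afterward. The forecaster reasoned that favourable overlap should keep the barrier low, and that a fluorinated aldehyde should be a poorer donor. The forecaster concluded that one bond well ahead of the other would give a central transition state and a path in two stages.

Now to the calculation. The level is B3LYP-D3(BJ)/def2-SVP in the gas phase and the energies are given in electronic energy, unless something else is named; a barrier is counted from the complex of the two partners. The bond orders are of Wiberg's kind, in the IAO basis.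

Watch O8-C6 and C7-O1 on the path: 25% into the stretch of the path in which the bonds change, the electronic energy at B3LYP-D3(BJ)/def2-SVP in the gas phase stands at 6.6 kcal/mol above the complex of the two partners; O8-C6 is 2.26 Å long (bond order 0.11), C7-O1 is 2.31 Å long (0.10).

Where does the transition state lie? The transition state lies at 41% of the stretch of the path in which the bonds change. The blind forecast that the transition state would be central does not hold: judged by how far the bond changes have come at the transition state, 19% on average (under 40% early, over 60% late), the transition state is early; the per cent of the stretch says where it lies on the way, which is another measure.

How high is the barrier? The calculation gives a barrier of 9.8 kcal/mol in electronic energy above the complex of the two partners at ωB97M-V/def2-TZVP//B3LYP-D3(BJ)/def2-SVP in the gas phase, beside a barrier of 7.0 kcal/mol in electronic energy above the complex of the two partners at B3LYP-D3(BJ)/def2-SVP in the gas phase. The blind forecast of 12.0 kcal/mol for the barrier in electronic energy above the complex of the two partners at B3LYP-D3(BJ)/def2-SVP in the gas phase came out 5.0 kcal/mol too high.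

Do C7-O1 and O8-C6 change one after the other? The blind forecast that C7-O1 would change before O8-C6 along the path does not hold: along the path C7-O1 and O8-C6 change together. C7-O1 is half changed at 67% of the stretch of the path in which the bonds change, and O8-C6 is half changed at 68% of that stretch. For the shape of the path, the blind forecast that the path would run in two stages does not hold: the path has a single stage.

Now O8-C6 and C7-O1 again: 98% into the stretch of the path in which the bonds change, the electronic energy at B3LYP-D3(BJ)/def2-SVP in the gas phase stands at 19.4 kcal/mol below the complex of the two partners; O8-C6 is 1.48 Å long (bond order 0.87), C7-O1 is 1.43 Å long (0.91). The point at 98% of that stretch is not the path's end: its energy stands 6.3 kcal/mol above the minimum at the product end of the path. The step comes with a -25.7 kcal/mol reaction energy in electronic energy between the minima at the two ends of the path at B3LYP-D3(BJ)/def2-SVP in the gas phase.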